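`[Ru:6]<-1([Cl:1])(<-[CH:2](C[C@H](CCC)C(OC)=O)=[CH2:4]1)(<-[C]1N(c2c(C)cccc2C)C=CN1c1c(cccc1C)C)([Cl:5])=[CH:3]C`

On both sides of the step the chain on C2 stays whole: a methylene group leads to a stereocentre that carries a methyl ester and a propyl group. The methyl group on C3 also stays in place, as does the ring of the imidazolylidene with its aryl groups on both nitrogens. The change is confined to the metal and the carbons C2, C3 and C4. The step runs as follows: `[Ru:6]<-1([Cl:1])(<-[CH:2](C[C@H](CCC)C(OC)=O)=[CH2:4]1)(<-[C]1N(c2c(C)cccc2C)C=CN1c1c(cccc1C)C)([Cl:5])=[CH:3]C>>[Ru:6]1([C@@H:2](C[C@@H](C(OC)=O)CCC)[CH2:4][C@@H:3]1C)([Cl:5])(<-[C]1N(c2c(C)cccc2C)C=CN1c1c(cccc1C)C)[Cl:1]`. The step is the closure of a four-membered ring from a ruthenium carbene and a bound alkene. Arrows in the drawing mark ligand atoms that lend electrons to the metal, and arrows from neighbouring carbons stand together for one side-on hold. At the start Ru6 holds a dixylyl imidazolylidene carbene and two chloride ligands. As drawn, C3-C4 forms; the side-on hold of the alkene gives way to a bond from C2 to Ru6. The new ring runs through Ru6, C3, C4 and C2, and the drawing of the end gives each of its stereocentres a fixed sense.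

Both geometries and energies were obtained with OrbMol v2, which is a neural network potential. Its output covers the three points of the step: the reactant form, the transition state and the product form. OrbMol v2 imitates ωB97M-V/def2-TZVPD, and a small network taught at this level on similar steps corrected geometries and energies alike. Which spin state does the drawing leave open? The complex was taken as a singlet throughout.

How far have the carbons come at each point? C3-C4 is 2.25 Å at the transition state and 1.59 Å in the product form. C2-C4 moves from 1.36 Å through 1.39 Å in the transition state to 1.59 Å. What happens along the bonds from the metal to the carbons? Ru6-C3 goes from 1.82 Å through 1.84 Å at the transition state to 1.95 Å. At the transition state Ru6-C2 is 2.18 Å, in the product form 1.94 Å. Where does C4 finish with respect to the metal? The drawing omits it, but at the end C4 is in contact with Ru6. Ru6-C4 passes from 2.31 Å at the transition state to 2.19 Å in the product form. How do the angles at the metal run across the three points? The angle C3-Ru6-C2 reads 100° at the saddle point, against 106° in the reactant form and 89° in the product form. At the saddle point the angle Cl5-Ru6-Cl1 comes to 177°; it is 174° in the reactant form and 180° in the product form.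

How much energy separates the three points? Barriers start from the starting minimum, in gas-phase electronic energy. On the way from the alkene complex to the ring, the path crosses a saddle point 3.5 kcal/mol above the start. One initial conformer underlies the barrier. The end lies 3.2 kcal/mol below the start. Zero-point energy is left out of the electronic energies. Only this step of the cycle was calculated.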